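An ester group on one end of a diene, a ring oxygen on the other end, and a cyanomethyl group on an alkene carbon are the groups that stand at the reacting atoms in `COC(=O)[c:7]1c(=O)o[cH:3][cH:1][cH:5]1.N#CC[CH:4]=[CH2:6]>>COC(=O)[C@:7]12C(=O)O[C@H:3]([CH:1]=[CH:5]1)[C@@H:4](CC#N)[CH2:6]2`. As drawn, from left to right, this step is a Diels-Alder reaction of a 2-pyrone with an alkene. The pyrone is a six-membered ring of five carbons and one oxygen, and its diene runs C7, C5, C1, C3. C7 carries the methyl ester group and is bonded to the lactone carbonyl carbon. C3 carries one hydrogen and is bonded to the ring oxygen. C5 and C1 each carry one hydrogen. In the alkene, C4 carries one hydrogen and the cyanomethyl group, and C6 is a methylene end. Two bonds form: C7-C6 forms between the ester-bearing end of the diene and the methylene end, and C3-C4 forms between the oxygen-bearing end of the diene and the substituted alkene carbon. Within the diene, C7-C5 drops to a single bond, C1-C3 drops to a single bond, and C5-C1 rises to a double bond. In the alkene, C6-C4 drops to a single bond. The product has a new six-membered carbocycle of C7, C6, C4, C3, C1 and C5, spanned between C7 and C3 by the two-atom lactone bridge. C7 now bears four carbons, and C3 bears oxygen, hydrogen and two carbons. The product is drawn with defined configuration at C7, C3 and C4. The two barriers are taken from the separated molecules; one level serves throughout, B3LYP-D3(BJ)/def2-SVP, for geometries and harmonic frequencies too; free energies are for ideal gases at 1 atm each, 298.15 K; in this class two molecules meet at the saddle point. The Gibbs free energy of activation is the electronic barrier plus the changes in zero-point energy and thermal enthalpy, plus the entropy term, which is minus the temperature times the change in entropy. +15.2 kcal/mol: that is the correction of this step, whose barrier is 15.1 kcal/mol in electronic energy and 30.3 kcal/mol in free energy. The entropy term alone comes to +14.5 kcal/mol: at the saddle point two molecules move as one unit, and free motion has turned into vibration. In the 180 steps counted for this class the median correction is +15.5 kcal/mol, four in five from +14.8 kcal/mol to +16.3 kcal/mol; this step's correction lies inside that range. With only the electronic barrier of a further step in hand: add 15.5 kcal/mol, keep 0.8 kcal/mol as margin; at least four of five counted steps lay inside. Tried on this step: 15.1 kcal/mol and 15.5 kcal/mol add up to 30.6 kcal/mol; the calculation gives 30.3 kcal/mol: 0.3 kcal/mol off, inside the margin.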